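The reaction under discussion is written, with its reacting atoms labelled, as `CC[C@@:1]1(c2cccc(Cl)c2)[CH2:4][C:5](=O)[O:3]1>>CC[C:1](c1cccc(Cl)c1)=[CH2:4].O=[C:5]=[O:3]`. The reactant is a lactone with a four-membered ring. C1 carries an ethyl group and a meta-chlorophenyl group, and its two remaining bonds run to O3 and to C4. With four different groups attached, C1 is a stereocentre as drawn. C4 is a methylene carbon with two hydrogens, placed between C1 and C5. C5 is the carbonyl carbon: it holds a doubly bonded oxygen that stands outside the ring, and within the ring it is joined to C4 and to O3. O3 links C5 back to C1, so an ester linkage closes the ring. The ethyl and meta-chlorophenyl groups both stand on C1, the carbon bonded to O3.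

The product side holds two molecules, the alkene `[CH2:4]=[C:1](CC)c1cccc(Cl)c1` and carbon dioxide `O=[C:5]=[O:3]`. No species on either side bears a formal charge, and no second reagent appears, so one molecule gives two. Reading across the arrow, the four ring atoms divide into two pairs. C1 and C4 end up in the alkene, and C5 and O3 end up in carbon dioxide. C4-C5 breaks and C1-O3 breaks. C4-C1 rises to a double bond, and O3-C5 rises to a double bond. Every bond of the products joins atoms already bonded in the reactant. The stereocentre is gone from the alkene, where C1 carries the ethyl group, the meta-chlorophenyl group and the double bond to C4. C4 keeps both its hydrogens and becomes a methylene end. What the drawing leaves open is the height of the barrier between these structures.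

Energies are electronic, at B3LYP-D3(BJ)/def2-SVP; the barrier is counted from the minimum at the reactant end of the path; each number in a solvent rests on single points at the gas-phase geometries and is set against the gas phase; 0.5 kcal/mol or less counts as about the same. The calculation finds a barrier of 32.4 kcal/mol in the gas phase. With the conductor-like model, acetonitrile lowers the barrier by 5.4 kcal/mol; toluene lowers it by 2.8 kcal/mol. With SMD, acetonitrile lowers the barrier by 4.5 kcal/mol; toluene lowers it by 2.1 kcal/mol. For acetonitrile SMD leaves the barrier 0.9 kcal/mol above the conductor-like model's, the larger of the two gaps between the models. Charges are IAO charges. The labelled atoms as drawn are the ring carbons C1, C4 and C5 and the ring oxygen O3, where C4-C5 and C1-O3 break and C4-C1 and O3-C5 rise to double bonds. At the transition state the labelled atoms bear 0.25 e more charge, signs aside, than at the reactant end of the path. In every 100 of the 2,962 steps computed alike whose labelled atoms bear over 0.10 e more charge, signs aside, at the transition state, acetonitrile in the conductor-like model lowers the barrier in 71, raises it in 9 and leaves it about the same in 20: this step belongs to the 71 with the lower barrier; in SMD acetonitrile lowers this step's barrier.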